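What can be trusted before any energy appears? Only the drawing, so start there: `C[Si:3](C)(C)[CH2:6][C:9](c1ccc(C#N)cc1)=[O:7]>>C[Si:3](C)(C)[O:7][C:9](c1ccc(C#N)cc1)=[CH2:6]`. On the left, Si3 carries three methyl groups and is bonded to C6, a methylene carbon. C6 is bonded to C9, the carbonyl carbon, which also bears O7 and a benzene ring with a cyano group on it. On the right, the silyl group sits on O7, and C6 has become a methylene end. Read from the two sides, Si3-O7 forms and Si3-C6 breaks. C6-C9 rises to a double bond, and C9-O7 drops to a single bond.

As drawn, from left to right, this step is a 1,3-shift of a silyl group from carbon to oxygen.

The saddle point and the minima on both sides were optimised at B3LYP-D3(BJ)/def2-SVP. Every other level here is a single point on those geometries. A sceptic has to ask three things of this one saddle point. How high is the barrier at each level? What reaction energy does each level give? And how far does each barrier stand from the one at the geometry's own level?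

A convention comes before any figure. Unless something else is named, an energy here is an electronic energy at B3LYP-D3(BJ)/def2-SVP in the gas phase, and a barrier is counted from the reactant at its lowest located minimum.

The calculation starts with a 34.0 kcal/mol barrier in electronic energy above the reactant at its lowest located minimum at B3LYP-D3(BJ)/def2-SVP in the gas phase. What do the single points give for the same structures? The first of them has a 34.1 kcal/mol barrier in electronic energy above the reactant at its lowest located minimum at M06-2X/6-311+G(d,p)//B3LYP-D3(BJ)/def2-SVP in the gas phase. With the same functional and another basis set, the figure is a 31.0 kcal/mol barrier in electronic energy above the reactant at its lowest located minimum at M06-2X/def2-TZVP//B3LYP-D3(BJ)/def2-SVP in the gas phase. A new functional then enters with a 31.1 kcal/mol barrier in electronic energy above the reactant at its lowest located minimum at PBE0-D3(BJ)/def2-TZVP//B3LYP-D3(BJ)/def2-SVP in the gas phase. The last functional appears with two basis sets, first as a 36.8 kcal/mol barrier in electronic energy above the reactant at its lowest located minimum at ωB97X-D/6-311+G(d,p)//B3LYP-D3(BJ)/def2-SVP in the gas phase. Its second entry is a 34.2 kcal/mol barrier in electronic energy above the reactant at its lowest located minimum at ωB97X-D/def2-TZVP//B3LYP-D3(BJ)/def2-SVP in the gas phase.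

What about the two ends of the step? The geometry's own level comes first, with a reaction energy of -7.6 kcal/mol in electronic energy between the separate, relaxed molecules of the two sides at B3LYP-D3(BJ)/def2-SVP in the gas phase. The next two entries are a reaction energy of -8.6 kcal/mol in electronic energy between the separate, relaxed molecules of the two sides at M06-2X/6-311+G(d,p)//B3LYP-D3(BJ)/def2-SVP in the gas phase and a reaction energy of -12.8 kcal/mol in electronic energy between the separate, relaxed molecules of the two sides at M06-2X/def2-TZVP//B3LYP-D3(BJ)/def2-SVP in the gas phase. Then comes a reaction energy of -8.2 kcal/mol in electronic energy between the separate, relaxed molecules of the two sides at PBE0-D3(BJ)/def2-TZVP//B3LYP-D3(BJ)/def2-SVP in the gas phase. The series closes with a reaction energy of -4.3 kcal/mol in electronic energy between the separate, relaxed molecules of the two sides at ωB97X-D/6-311+G(d,p)//B3LYP-D3(BJ)/def2-SVP in the gas phase and a reaction energy of -7.8 kcal/mol in electronic energy between the separate, relaxed molecules of the two sides at ωB97X-D/def2-TZVP//B3LYP-D3(BJ)/def2-SVP in the gas phase.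

That leaves the third question, taken in the same order. Set against B3LYP-D3(BJ)/def2-SVP, M06-2X/6-311+G(d,p)//B3LYP-D3(BJ)/def2-SVP moves the barrier, counted from the reactant at its lowest located minimum, by 0.1 kcal/mol, which counts as about the same, both in electronic energy in the gas phase. With the other basis set, set against B3LYP-D3(BJ)/def2-SVP, M06-2X/def2-TZVP//B3LYP-D3(BJ)/def2-SVP lowers the barrier, counted from the reactant at its lowest located minimum, by 3.0 kcal/mol, both in electronic energy in the gas phase. Next in the series, set against B3LYP-D3(BJ)/def2-SVP, PBE0-D3(BJ)/def2-TZVP//B3LYP-D3(BJ)/def2-SVP lowers the barrier, counted from the reactant at its lowest located minimum, by 2.9 kcal/mol, both in electronic energy in the gas phase. The last two entries remain to be checked. Set against B3LYP-D3(BJ)/def2-SVP, ωB97X-D/6-311+G(d,p)//B3LYP-D3(BJ)/def2-SVP raises the barrier, counted from the reactant at its lowest located minimum, by 2.8 kcal/mol, both in electronic energy in the gas phase. For the final one, set against B3LYP-D3(BJ)/def2-SVP, ωB97X-D/def2-TZVP//B3LYP-D3(BJ)/def2-SVP moves the barrier, counted from the reactant at its lowest located minimum, by 0.2 kcal/mol, which counts as about the same, both in electronic energy in the gas phase.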